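Read as drawn, the two reactions differ in one group. In `C1CC1[CH2:3][OH:8].C[CH:4]=[O:5]>>C1CC1[CH:3]=[O:8].C[CH2:4][OH:5]` a cyclopropyl ring sits on C3, and in `Brc1ccc([CH2:3][OH:8])cc1.C[CH:4]=[O:5]>>Brc1ccc([CH:3]=[O:8])cc1.C[CH2:4][OH:5]` a 4-bromophenyl ring stands on that carbon in its place. In both, C3 also carries H3 and O8, and O8 carries H8. The other reactant, `C[CH:4]=[O:5]`, is common to the pair, with C4 double-bonded to O5. H3 passes from C3 to C4, and H8 passes from O8 to O5. H3-C4 and H8-O5 form, and H3-C3 and O8-H8 break. C3-O8 rises to a double bond, and C4-O5 drops to a single bond. The varied group therefore stands directly on an atom that loses a bond, and next to O8, which loses one as well.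

Three questions are open. What does exchanging the group do to the barrier? Does the exchange show in H3-C3, on the carbon that bears the group, in O8-H8 beside it, or in the bonds forming on the other molecule? And where does the step end?

Barriers are counted from the separated molecules; unless something else is named they are given in electronic energy, in the gas phase, at ωB97M-V/def2-TZVP//B3LYP-D3(BJ)/def2-SVP. For the barrier itself, from the 4-bromophenyl member to the cyclopropyl member the barrier in electronic energy above the separated molecules at ωB97M-V/def2-TZVP//B3LYP-D3(BJ)/def2-SVP in the gas phase goes up by 2.2 kcal/mol, from 26.7 kcal/mol to 28.9 kcal/mol.

The discussion now turns to the two transition states. Bond orders are Wiberg bond orders in the IAO basis, at B3LYP-D3(BJ)/def2-SVP. The questions run from H3-C3 to O8-H8, then to H3-C4 and H8-O5. Bond by bond across the pair, the two members are about the same in the H3-C4 distance, the H8-O5 distance, the H3-C3 distance, the O8-H8 distance, the mean share of their change in bond order that the four forming and breaking bonds have made and the synchronicity, all at the transition state. Within each member the four bonds can also be set against one another: H3-C4, H8-O5, H3-C3 and O8-H8 are about equally far along at the transition state of the cyclopropyl member, and H3-C4, H8-O5, H3-C3 and O8-H8 are about equally far along at the transition state of the 4-bromophenyl member. Along the path from reactants to products, the transition state is central in both members.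

The products remain to be considered. For the two sides of each reaction, the reaction energy in electronic energy between the separate, relaxed molecules of the two sides at ωB97M-V/def2-TZVP//B3LYP-D3(BJ)/def2-SVP in the gas phase for the 4-bromophenyl member, -1.9 kcal/mol, and that for the cyclopropyl member, -1.7 kcal/mol, are about the same.

How do the two barriers stand when the energies come from the method that produced the geometries? There, the barrier in electronic energy above the separated molecules at B3LYP-D3(BJ)/def2-SVP in the gas phase for the cyclopropyl member, 20.2 kcal/mol, is higher than that for the 4-bromophenyl member, 17.4 kcal/mol.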